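Could you walk me through this reaction, from the structure on the left to the one on the right?

Gladly, and we start from the drawing itself: `C[O:7][C:6][CH2:2]C1OCCO1>>C[O:7]/[CH:6]=[CH:2]\C1OCCO1`. Take the left side atom by atom. C6 is the carbon with only two bonds: one to the oxygen O7, which carries a methyl group, and one to C2. No hydrogen sits on C6 there. Its neighbour C2 is a methylene carbon: it carries H2, a second hydrogen and a ring carbon. That ring carbon is bonded to both oxygen atoms of the ring. The ring is five-membered and holds two oxygen atoms.

Now the right side. C6 carries the former H2, and C2 is joined to C6 by a double bond. C2 keeps its other hydrogen and the ring, and O7 with its methyl group stays on C6, drawn with a single bond on both sides. Count the hydrogens: C2 has two on the left and one on the right, while C6 has none on the left and one on the right. Each side is one molecule, so nothing is added or lost. Reading the two sides against each other, H2-C6 forms, H2-C2 breaks, and C2-C6 rises to a double bond.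

The step drawn here, read from left to right, is a 1,2-shift of hydrogen in a singlet carbene.

To follow it along the path we need two conventions. Unless something else is named, an energy here is an electronic energy at B3LYP-D3(BJ)/def2-SVP in the gas phase, and a barrier is counted from the minimum at the reactant end of the path. By bond order is meant the Wiberg bond order in the IAO basis.

Watch H2 with the two carbons C2 and C6: 3% into the stretch of the path in which the bonds change, the electronic energy at B3LYP-D3(BJ)/def2-SVP in the gas phase stands at 4.3 kcal/mol above the minimum at the reactant end of the path; H2-C6 is 1.81 Å long (bond order 0.07), H2-C2 is 1.13 Å long (0.85). The path runs in one stage.

Where does the transition state lie? The transition state comes at 52% of the stretch of the path in which the bonds change, and judged by how far the bond changes have come, the transition state is central.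

How high does it stand? The calculation gives a barrier in electronic energy above the minimum at the reactant end of the path at B3LYP-D3(BJ)/def2-SVP in the gas phase that comes to 21.7 kcal/mol. Beside it stands a barrier in electronic energy above the minimum at the reactant end of the path at ωB97M-V/def2-TZVP//B3LYP-D3(BJ)/def2-SVP in the gas phase that comes to 22.9 kcal/mol.

Back to H2, now beyond the transition state, with C6 and C2: 91% into the stretch of the path in which the bonds change, the electronic energy at B3LYP-D3(BJ)/def2-SVP in the gas phase stands at 2.8 kcal/mol below the minimum at the reactant end of the path; H2-C6 is 1.15 Å long (bond order 0.85), H2-C2 is 1.68 Å long (0.07). The point at 91% of that stretch is not the path's end: its energy stands 47.7 kcal/mol above the minimum at the product end of the path. The step has a -50.5 kcal/mol reaction energy in electronic energy between the minima at the two ends of the path at B3LYP-D3(BJ)/def2-SVP in the gas phase.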